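Question: for the step `CC[N-:5]/[N+:2](C)=[N:4]/C.CO[C:7]#[CH:3]>>CC[N:5]1[N:2](C)[N:4](C)[CH:3]=[C:7]1OC`, how high is the barrier at each level of theory applied to its saddle point, and how far do those numbers lie from the number at the level of the geometry?

Answer: in the azimine `CC[N-:5]/[N+:2](C)=[N:4]/C`, N5 carries the ethyl group and the formal negative charge. N2 carries a methyl group and the formal positive charge, and N4 carries a methyl group and is joined to N2 by a double bond. In the alkyne `CO[C:7]#[CH:3]`, C7 carries the methoxy group and C3 carries a hydrogen. Two new bonds are needed, N4-C3 and N5-C7. N4-N2 drops to a single bond, C3-C7 drops from a triple to a double bond, and the atoms N5, N2, N4, C3 and C7 make up the ring of the product `CCN1C(OC)=CN(C)N1C`.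

The step drawn here, read from left to right, is a 1,3-dipolar cycloaddition of an azimine to an alkyne.

At the saddle point of this step, the reacting atoms form a ring of five atoms. That saddle point and the minima on both sides were optimised at B3LYP-D3(BJ)/def2-SVP, and each other level is a single point on those geometries. What barrier does each level give? What reaction energy goes with it? How large is each shift against the level of the geometry?

Unless something else is named, an energy here is an electronic energy at B3LYP-D3(BJ)/def2-SVP in the gas phase, and a barrier is counted from the separated molecules. The starting point is a barrier in electronic energy above the separated molecules at B3LYP-D3(BJ)/def2-SVP in the gas phase that comes to 13.5 kcal/mol. The first single point gives a barrier in electronic energy above the separated molecules at B3LYP-D3(BJ)/def2-TZVP//B3LYP-D3(BJ)/def2-SVP in the gas phase that comes to 18.2 kcal/mol. The second single point gives a barrier in electronic energy above the separated molecules at PBE0-D3(BJ)/def2-TZVP//B3LYP-D3(BJ)/def2-SVP in the gas phase that comes to 17.0 kcal/mol.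

Now the reaction energies, taken in the same sequence of levels. On the optimised geometries, the calculation starts from a -62.6 kcal/mol reaction energy in electronic energy between the separate, relaxed molecules of the two sides at B3LYP-D3(BJ)/def2-SVP in the gas phase. The first single point brings a -54.3 kcal/mol reaction energy in electronic energy between the separate, relaxed molecules of the two sides at B3LYP-D3(BJ)/def2-TZVP//B3LYP-D3(BJ)/def2-SVP in the gas phase. The second single point brings a -63.4 kcal/mol reaction energy in electronic energy between the separate, relaxed molecules of the two sides at PBE0-D3(BJ)/def2-TZVP//B3LYP-D3(BJ)/def2-SVP in the gas phase.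

Two shifts of the barrier remain, in that same sequence. For the first single point, going from B3LYP-D3(BJ)/def2-SVP to B3LYP-D3(BJ)/def2-TZVP//B3LYP-D3(BJ)/def2-SVP, in electronic energy in the gas phase, raises the barrier, counted from the separated molecules, by 4.7 kcal/mol. For the second single point, going from B3LYP-D3(BJ)/def2-SVP to PBE0-D3(BJ)/def2-TZVP//B3LYP-D3(BJ)/def2-SVP, in electronic energy in the gas phase, raises the barrier, counted from the separated molecules, by 3.4 kcal/mol.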